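`O=c1o[cH:4][cH:1][cH:3][cH:7]1.NC(=O)[CH:9]=[CH2:5]>>NC(=O)[C@@H:9]1[C@H:7]2C(=O)O[C@H:4]([CH:1]=[CH:3]2)[CH2:5]1`

`O=c1o[cH:4][cH:1][cH:3][cH:7]1.Cc1ccc([CH:9]=[CH2:5])cc1>>Cc1ccc([C@H:9]2[C@@H:7]3C(=O)O[C@@H:4]([CH:1]=[CH:3]3)[CH2:5]2)cc1`

Each of the two reactions drawn here, read from left to right, is a Diels-Alder reaction of a 2-pyrone with an alkene.

The single change between the two structures is the group on C9: a carbamoyl group in the carbamoyl member, a 4-methylphenyl group in the 4-methylphenyl member. The carbamoyl group is bonded to C9 through its carbonyl carbon, which also bears an amino group. The 4-methylphenyl group is bonded to C9 through a carbon of a benzene ring, with the methyl group on the opposite ring carbon. Both members share the same diene, the pyrone, a six-membered ring of five carbons and one oxygen that includes a carbonyl group. In it the ring oxygen joins C4 to the carbonyl carbon, and that carbon is bonded to C7. Double bonds are drawn at C1-C4 and C7-C3, linked through C3-C1. The partner in each member is a terminal alkene with the double bond C9-C5, where C5 is a methylene end. Two bonds form in both members, C7-C9 and C4-C5, and no bond breaks. C9-C5, C1-C4 and C7-C3 each drop to a single bond, and C3-C1 rises to a double bond. The varied group therefore stands directly on an atom that gains a bond. Each product is a bridged bicyclic lactone with C4 and C7 as bridgeheads. Three two-atom bridges link them: the ring oxygen with the carbonyl carbon, C1 with C3, and C5 with C9, the last bearing the varied group.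

The numbers compared are electronic energies at B3LYP-D3(BJ)/def2-SVP; either member's barrier starts from the separated molecules; no lower barrier is named where the two lie within 1.0 kcal/mol; one set of geometries, from the gas phase, serves both media. In the gas phase the barrier is 11.0 kcal/mol for the carbamoyl member and 13.3 kcal/mol for the 4-methylphenyl member; the carbamoyl member's is the lower by 2.3 kcal/mol. For the carbamoyl member the barrier in a conductor-like polarizable continuum model of acetonitrile is 12.7 kcal/mol, for the 4-methylphenyl member it is 13.3 kcal/mol: 0.6 kcal/mol apart, and so too close to call. Between the gas phase and the conductor-like model of acetonitrile the two barriers move by +1.7 kcal/mol (the carbamoyl member) and 0.0 kcal/mol (the 4-methylphenyl member): the gap (the 4-methylphenyl member's barrier less the carbamoyl member's) goes from +2.3 kcal/mol to +0.6 kcal/mol and so moves by 1.7 kcal/mol. Over 183 counted pairs, made of 132 reactions of this class, the sizes of the moves have these medians: 0.6 kcal/mol for a barrier, 0.6 kcal/mol for a gap; for eight of ten gaps the move is 1.2 kcal/mol or less; the order that is called in the gas phase, in 132 pairs, stands in the conductor-like model of acetonitrile in 114, is turned round in none and is too close to call in 18; this pair is one of those counted. For a further pair of this class, the estimate of the gap in the conductor-like model of acetonitrile is the gap in the gas phase, to within 1.2 kcal/mol in eight cases of ten; the barriers themselves move no further in this class: 0.6 kcal/mol in the median against 0.6 kcal/mol; what is counted is what the change of medium does to a pair's gap, not the error of the continuum model. The gap of this pair moves by 1.7 kcal/mol, which lies beyond the 1.2 kcal/mol that covers eight cases of ten; the carbamoyl member has the lower barrier in the gas phase; in the conductor-like model of acetonitrile the two are too close to call.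

How often such an estimate holds was counted on some computed cases of the class; for further cases it may hold less often.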